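In `C[Se][C@H]1C[C@@H:3]2[CH:9]=[N:2][C@@:4]1(c1ccccc1)[N:6]=[N:8]2>>C[Se][C@H]1C[CH:3]=[CH:9][N:2]=[C:4]1c1ccccc1.[N:8]#[N:6]`, the bonds that have to break are C4-N6 and N8-C3. The step drawn here, read from left to right, is a retro-Diels-Alder loss of dinitrogen from the bicyclic adduct of an azine and an alkene. The reactant is a bicycle with C3 and C4 as its bridgeheads. Three bridges of two atoms each run between them, and each pair of bridges closes a six-membered ring. One bridge is the nitrogen-nitrogen double bond N6-N8, with N6 on C4 and N8 on C3. The second bridge is the carbon-nitrogen double bond C9-N2, with C9 on C3 and N2 on C4. The third bridge is saturated: a methylene carbon on C3 and, on C4, a carbon that bears a hydrogen and a methylselanyl group. C3 carries one hydrogen, C9 carries one hydrogen, and C4 carries a phenyl group. In the step, N6-N8 rises to a triple bond and leaves as dinitrogen, the second product. C9-N2 drops to a single bond, while C4-N2 and C3-C9 each rise to a double bond. Apart from the phenyl group, the organic product has one six-membered ring, made of N2 and five carbons. In that ring C4 now bears the phenyl group on a carbon-nitrogen double bond, and C3 and C9 each bear one hydrogen on a new carbon-carbon double bond. C3 and C4 are stereocentres in the reactant, and neither is one in the product. The geometries come from B3LYP-D3(BJ)/def2-SVP; the barriers, electronic energies in the gas phase, count from the reactant at its lowest located minimum. This step's barrier reads 8.9 kcal/mol at B3LYP/def2-SVP and 10.2 kcal/mol at B3LYP-D3(BJ)/def2-SVP, a move by +1.3 kcal/mol. Its class, 376 steps computed alike, has a median of +0.3 kcal/mol for that change, with eight of ten from +0.1 kcal/mol to +0.6 kcal/mol: this step lies over the upper end of that span. In the median the class hardly moves, by +0.3 kcal/mol: what matters is the allowance; for a next step computed alike expect the barrier at B3LYP-D3(BJ)/def2-SVP within 0.3 kcal/mol of its barrier at B3LYP/def2-SVP plus the class's median: eight of ten or more of the counted steps lay inside. This step's own barriers, 8.9 kcal/mol at B3LYP/def2-SVP and 10.2 kcal/mol at B3LYP-D3(BJ)/def2-SVP, differ by 1.3 kcal/mol; the sum with the median, 9.2 kcal/mol, is 1.0 kcal/mol off, outside the allowance. The 376 steps counted include this step.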